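Two bonds have to break in `COc1ccc([C:8]2=[CH:6][C@H:2](C)[C:7](=[O:1])[CH2:9]2)cc1>>COc1ccc([C:8](/[CH:6]=[CH:2]/C)=[CH2:9])cc1.[C-:7]#[O+:1]`, and both of them end on the carbonyl carbon: C2-C7 and C9-C7. The drawing shows no new bond between atoms that start apart. Let us read the left-hand side slowly. We have a five-membered ring of C2, C6, C8, C9 and C7, with O1 double-bonded to C7, a methyl group on C2 and the methoxyphenyl group on C8. C6 and C8 share the ring's one carbon-carbon double bond, and C9 is a methylene carbon joined to C8 and C7.

Now the right-hand side. C7 and O1 stand alone as a molecule of two atoms, and the ring is gone. C2-C6 rises to a double bond. C8-C9 rises to a double bond. C6-C8 drops to a single bond. C7-O1 is drawn as a triple bond. The four carbons C9, C8, C6 and C2 make an open chain with two double bonds, the methoxyphenyl group still on C8 and the methyl group still on C2.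

The step drawn here, read from left to right, is a cheletropic loss of carbon monoxide from a cyclic ketone to a diene.

We have the saddle point of this step and the minima on both sides optimised at B3LYP-D3(BJ)/def2-SVP, and those geometries stay as they are for everything below. The other two levels, ωB97M-V/def2-TZVP and ωB97X-D/6-311+G(d,p), are single points on them. So we have three questions for the board. How high is this saddle point above the reactant? How much does that number differ from level to level? And what does the reaction energy come to at each level?

One convention comes ahead of any energy: barriers are counted from the reactant at its lowest located minimum; unless something else is named they are given in electronic energy, in the gas phase, at B3LYP-D3(BJ)/def2-SVP.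

We take the shifts one at a time, starting from the level of the geometries. In electronic energy in the gas phase, the change from B3LYP-D3(BJ)/def2-SVP to ωB97M-V/def2-TZVP//B3LYP-D3(BJ)/def2-SVP raises the barrier, counted from the reactant at its lowest located minimum, by 2.2 kcal/mol. The second single point comes next: in electronic energy in the gas phase, the change from B3LYP-D3(BJ)/def2-SVP to ωB97X-D/6-311+G(d,p)//B3LYP-D3(BJ)/def2-SVP raises the barrier, counted from the reactant at its lowest located minimum, by 4.5 kcal/mol.

Now for the barriers themselves. With the saddle point and the minima on both sides kept as optimised at B3LYP-D3(BJ)/def2-SVP, the barrier in electronic energy above the reactant at its lowest located minimum in the gas phase comes to 53.0 kcal/mol at B3LYP-D3(BJ)/def2-SVP, 55.2 kcal/mol at ωB97M-V/def2-TZVP and 57.5 kcal/mol at ωB97X-D/6-311+G(d,p).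

That leaves the two sides of the step, carbon monoxide and the open chain on one side and the ring on the other. For the reactant and products, the calculation gives a 30.8 kcal/mol reaction energy in electronic energy between the separate, relaxed molecules of the two sides at B3LYP-D3(BJ)/def2-SVP in the gas phase. The first single point carries a 25.3 kcal/mol reaction energy in electronic energy between the separate, relaxed molecules of the two sides at ωB97M-V/def2-TZVP//B3LYP-D3(BJ)/def2-SVP in the gas phase. The second single point carries a 28.9 kcal/mol reaction energy in electronic energy between the separate, relaxed molecules of the two sides at ωB97X-D/6-311+G(d,p)//B3LYP-D3(BJ)/def2-SVP in the gas phase.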